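How do the bonds change in `C[Si](C)(C)C[C@H:9]1[CH:5]=[CH:7][CH2:4]1>>C[Si](C)(C)C/[CH:9]=[CH:5]/[CH:7]=[CH2:4]`, atom by atom?

As drawn, from left to right, this step is an electrocyclic ring opening of a cyclobutene.

The one bond that has to break is C9-C4, the ring bond between the substituted carbon and the methylene carbon. No bond has to be made between two atoms that are apart in the reactant: the other three changes are changes of order between atoms already joined. C9-C5 rises to a double bond, C7-C4 rises to a double bond, and C5-C7 drops to a single bond.

Now look at the reactant that carries these labels. Four carbons form its ring: C9, C5, C7 and C4, with the ring double bond between C5 and C7. C5 and C7 each carry one hydrogen and nothing else. C4 is a methylene carbon with two hydrogens. C9 is the one substituted ring carbon and a stereocentre, drawn with a defined configuration; it holds one hydrogen and a trimethylsilylmethyl group. That group reaches C9 through its methylene carbon, so the silicon stands one atom away from the ring, joined to that methylene and to three methyl groups. The bonds within the group stay as drawn.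

The product has no ring. It is an open-chain diene with a terminal methylene at C4, while C9 bears its hydrogen and the trimethylsilylmethyl group on a double bond drawn trans, and is no longer a stereocentre.

Counted from the reactant at its lowest located minimum; in this class one molecule passes through the saddle point; all at B3LYP-D3(BJ)/def2-SVP in the gas phase, the geometries and harmonic frequencies too.

The energy that vibrations keep at absolute zero, the zero-point energy, differs between starting point and saddle point: that difference is added.

A correction of -1.8 kcal/mol leads from 30.3 kcal/mol in electronic energy to 28.5 kcal/mol with zero-point energy.

Over 208 counted reactions of the class: a median of -1.8 kcal/mol, -2.1 kcal/mol to -1.6 kcal/mol for four in five.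

Taking 1.8 kcal/mol off the electronic barrier of each of these reactions gave the one with zero-point energy to within 0.3 kcal/mol in at least four cases in five: the margin to keep.

For this reaction the median correction gives 28.5 kcal/mol, the computed barrier 28.5 kcal/mol: a gap of 0.0 kcal/mol, inside the margin.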